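A: The forecaster could see the drawn structures and which bonds change; it could see no number from the calculation. The step in front of it was `O=[N+]([O-])[C:7]1=[CH:2][CH2:6][S:4](=O)(=O)[CH2:9][CH:8]=[CH:5]1>>O=[N+]([O-])/[C:7]([CH:2]=[CH2:6])=[CH:5]/[CH:8]=[CH2:9].O=[S:4]=O`.

B: Read me the left side.

A: The left side is a seven-membered ring. S4 carries two oxygen atoms and is bonded to C6 and C9, both methylene carbons. The double bonds are C2-C7 and C5-C8, linked through C7-C5, and the nitro group stands on C7.

B: And the right side?

A: Sulfur dioxide and an open chain of six carbons running from C6 to C9, with the nitro group on C7. Two bonds break, C6-S4 and C9-S4. C6-C2 rises to a double bond, C7-C5 rises to a double bond and C8-C9 rises to a double bond. C2-C7 drops to a single bond and C5-C8 drops to a single bond. As drawn, from left to right, this step is a cheletropic loss of sulfur dioxide from a 2,7-dihydrothiepine 1,1-dioxide to a hexa-1,3,5-triene whose middle double bond is cis along the chain.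

B: What was made of the nitro group?

A: The forecaster reasoned that stretching C6-S4 would send electron density onto C6 and through C2-C7 to C7, where the nitro group should absorb it.

B: And on the other side of the sulfur?

A: The forecaster thought that C9-S4 would have no such relay, so its stretching should be less rewarded. It expected C6-S4 to be strongly stretched at the transition state and C9-S4 to be stretched less.

B: What look of the transition state would follow from that?

A: The forecaster argued that sulfur dioxide and the new conjugation should drive the loss, so the saddle point should not lie late. It judged that one bond far along and the other barely started should count as central.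

B: And the height of the barrier?

A: The forecaster expected the stabilization from the nitro group to lower the barrier, and it guessed a single figure.

B: Then take the bonds to sulfur one at a time. What happens to C6-S4 in the optimised structures?

A: The path runs from C6-S4 at 1.86 Å at the reactant end of the path to C6-S4 at 2.43 Å at the transition state. The forecast of 2.50 Å for C6-S4 was 0.07 Å too long, which counts as a hit.

B: Now C9-S4.

A: Here the structures carry C9-S4 at 1.85 Å at the reactant end of the path and C9-S4 at 2.33 Å at the transition state. The forecast of 2.15 Å for C9-S4 was 0.18 Å too short.

B: Side by side?

A: C6-S4 at the transition state, 2.43 Å, is longer than C9-S4, 2.33 Å.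

B: What do the bond orders say at that point of the path?

A: By bond order is meant the Wiberg bond order in the IAO basis, by charge the IAO charge, at B3LYP-D3(BJ)/def2-SVP. Among the carbons the calculation has a bond order of 1.55 for C6-C2 at the transition state, a bond order of 1.45 for C7-C5 and a bond order of 1.49 for C8-C9. The two bonds drawn double on the left side stand beside them with a bond order of 1.29 for C2-C7 and a bond order of 1.35 for C5-C8. For the two bonds to sulfur the calculated structure has a bond order of 0.24 for C6-S4 and a bond order of 0.29 for C9-S4.

B: How far along the path does that put them?

A: Along the path the bonds change in one stage. C6-S4 stands at 70% of its change in bond order at the transition state, and C9-S4 stands at 60% of its change in bond order. On average the two breaking bonds stand at 65% of their change in bond order. The blind forecast that the transition state would be central does not hold: the saddle point is late.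

B: That leaves the energies. What is the convention?

A: The level is ωB97M-V/def2-TZVP//B3LYP-D3(BJ)/def2-SVP in the gas phase and the energies are given in electronic energy, unless something else is named; a barrier is counted from the reactant at its lowest located minimum. For the step as a whole the calculation has a reaction energy of 21.0 kcal/mol in electronic energy between the separate, relaxed molecules of the two sides at ωB97M-V/def2-TZVP//B3LYP-D3(BJ)/def2-SVP in the gas phase.

B: How high is the saddle point?

A: Keeping the structures of the saddle point and of the minima on both sides as B3LYP-D3(BJ)/def2-SVP gave them, the barrier in electronic energy above the reactant at its lowest located minimum in the gas phase is 19.8 kcal/mol at B3LYP-D3(BJ)/def2-SVP, 22.3 kcal/mol at B3LYP-D3(BJ)/6-31G(d), 33.7 kcal/mol at M06-2X/def2-TZVP, 28.4 kcal/mol at PBE0-D3(BJ)/def2-SVP and 36.6 kcal/mol at ωB97M-V/def2-TZVP. The blind forecast of 26.0 kcal/mol for the barrier in electronic energy above the reactant at its lowest located minimum at ωB97M-V/def2-TZVP//B3LYP-D3(BJ)/def2-SVP in the gas phase was 10.6 kcal/mol too low.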